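The forecaster could see the two drawn structures, the list of bonds that change, and the level and medium asked for; it had no energy, no distance and no bond order from any calculation. The reactant `C/[C:1](C[CH:3]=[C:9]=O)=[CH:4]\O` holds two unsaturated units in one chain. One is a ketene, in which C3 is the terminal carbon and C9 the central carbon that bears the oxygen. The other is an enol, in which C4 bears the hydroxyl group and C1 bears the methyl group. A single methylene group links C1 to C3. In the product `C[C:1]12C[CH:3]1[C:9](=O)[CH:4]2O` the bond C1-C3 forms and the bond C4-C9 forms. C1, C3, C9 and C4 make up a four-membered ketone ring, and C1, the methylene carbon and C3 make up a three-membered ring that shares the C1-C3 edge with it. C1-C4 drops to a single bond, and C3-C9 drops to a single bond.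

The forecaster reasoned that the polar pairing of the ends was mismatched. In its view the nucleophilic carbon of the enol was C1, and the tether would force it onto the ketene terminus C3 instead of the electrophilic C9. The oxygen-bearing C4 was thought to be left to bond with C9, so that neither new bond would receive the usual polar push. The forecaster concluded that the barrier should lie above that of a well paired ketene addition, and it expected the building of the two small rings to add to the cost. On the geometry, the forecaster argued that C1 and C3 could not be widely separated because the methylene group already ties them, and that this contact would close late. It expected C4-C9 to be the more advanced bond, and it thought that the hydroxyl oxygen could help to carry positive character. The forecaster judged that the step would gain little or nothing, so the transition state should look more like the product than the reactant.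

The optimised saddle point has the four reacting atoms in a ring of four and a single imaginary frequency of 382i cm-1. The tethered contact comes out as C1-C3 at 2.15 Å at the transition state. The forecast of 2.15 Å for C1-C3 is exactly the calculated value and counts as a hit. Across the ring, the structure has C4-C9 at 1.78 Å. For this second distance, the forecast of 1.92 Å for C4-C9 is 0.14 Å longer than the calculated value and counts as a hit. In the motion over the saddle point, C4-C9 makes up 84% of the stretching of the two forming bonds in the imaginary mode.

The degree of bonding needs a convention: the charges are IAO charges and the bond orders are of Wiberg's kind, in the IAO basis, at B3LYP-D3(BJ)/def2-SVP. By that count, C1-C3 stands at 27% of its change in bond order at the transition state, and C4-C9 stands at 62% of its change in bond order. For the pair, the two forming bonds have made 44% of their change in bond order on average. As to where the saddle point lies on the path, the blind forecast that the transition state would be late does not hold: this is a central transition state.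

The energies remain, and for them the level is ωB97M-V/def2-TZVP//B3LYP-D3(BJ)/def2-SVP in the gas phase and the energies are given in electronic energy, unless something else is named; a barrier is counted from the minimum at the reactant end of the path. The product lies at a reaction energy of 3.0 kcal/mol in electronic energy between the minima at the two ends of the path at ωB97M-V/def2-TZVP//B3LYP-D3(BJ)/def2-SVP in the gas phase. The climb to the saddle point amounts to a barrier of 24.2 kcal/mol in electronic energy above the minimum at the reactant end of the path at ωB97M-V/def2-TZVP//B3LYP-D3(BJ)/def2-SVP in the gas phase. On the height, the blind forecast of 39.0 kcal/mol for the barrier in electronic energy above the minimum at the reactant end of the path at ωB97M-V/def2-TZVP//B3LYP-D3(BJ)/def2-SVP in the gas phase lies 14.8 kcal/mol over the calculated value.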